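`C[c:7]1[n:5][n:8](-c2cccc(-c3ccco3)c2)[c:6](=O)[o:1]1`

The bonds that have to go are C7-O1 and N8-C6, and no pair of atoms that stands apart on the left is joined on the right: `C[c:7]1[n:5][n:8](-c2cccc(-c3ccco3)c2)[c:6](=O)[o:1]1>>C[C:7]#[N+:5][N-:8]c1cccc(-c2ccco2)c1.O=[C:6]=[O:1]`. As drawn, from left to right, this step is a loss of carbon dioxide from a 1,3,4-oxadiazol-2(3H)-one to a nitrile imine.

On the left stands one neutral molecule with a five-membered ring, built in the order C7, N5, N8, C6, O1 and back to C7. C7 carries a methyl group, and N5 carries no substituent. N8 carries the aryl group: a phenyl ring with a furan ring on the carbon meta to N8, the furan being joined through the carbon next to its own oxygen. C6 carries a carbonyl oxygen outside the ring.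

On the right stand two molecules. One is carbon dioxide, made up of C6, O1 and the former carbonyl oxygen, with C6 at its centre. C6-O1 is drawn as a double bond in it, as is the bond from C6 to the other oxygen. The second molecule is the nitrile imine, an open chain with the methyl group on C7 and the aryl group on N8. C7-N5 is drawn as a triple bond in it. N5 bears a formal positive charge and N8 a formal negative charge, and the chain is neutral overall.

Electronic energies in the gas phase are used throughout; a reaction energy is the difference between the separate, relaxed molecules of the two sides; both levels are run on one set of geometries, from B3LYP-D3(BJ)/def2-SVP. This step's reaction energy reads 40.1 kcal/mol at B3LYP/def2-SVP and 44.8 kcal/mol at B3LYP-D3(BJ)/def2-SVP, a shift of +4.7 kcal/mol. Over 111 counted steps of this class, shifts run from +3.9 kcal/mol to +5.1 kcal/mol in eight cases of ten, with a median of +4.6 kcal/mol; this step, one of those counted, lies inside that span. As to a further step of the class, the class's rule gives that step's reaction energy at B3LYP-D3(BJ)/def2-SVP as the one at B3LYP/def2-SVP plus 4.6 kcal/mol, usually to within 0.7 kcal/mol, that span's farthest reach from its median; what the margin covers is the shift's spread among the counted steps, not the error of either level. On this step: 40.1 kcal/mol plus 4.6 kcal/mol gives 44.7 kcal/mol; at B3LYP-D3(BJ)/def2-SVP the calculation gives 44.8 kcal/mol, 0.1 kcal/mol away, inside the margin.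

How often such an estimate holds was counted on some computed cases of the class; for further cases it may hold less often.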